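In `C/[N+:1]([CH2-:3])=[CH:7]\C#N.C/[CH:8]=[CH:9]/C#N>>C[N:1]1[CH2:3][C@@H:9](C#N)[C@H:8](C)[C@@H:7]1C#N` a cyano group sits on C7, a methyl group sits on N1, and C3 carries two hydrogens and no other group; in the second molecule a methyl group sits on C8 and a cyano group on C9. The step drawn here, read from left to right, is a 1,3-dipolar cycloaddition of an azomethine ylide to an alkene.

What is each molecule? The ylide `[CH2-:3]/[N+:1](C)=[CH:7]/C#N` is a chain of three heavy atoms, C3, N1 and C7, with N1 at its centre. N1 bears the formal positive charge and the methyl group, and it is drawn with a double bond to C7. C3 bears the formal negative charge. The methyl group on N1 and the cyano group on C7 are drawn on the same side of that double bond. The alkene `C/[CH:8]=[CH:9]/C#N` has one hydrogen on each of C8 and C9, and its methyl and cyano groups are drawn trans across the double bond.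

Which bonds change? Two bonds form, each between the two molecules. C7-C8 joins the cyano-bearing end of the ylide to the methyl-bearing carbon of the alkene. C3-C9 joins the methylene end of the ylide to the cyano-bearing carbon of the alkene. C8-C9 drops to a single bond. C3-N1 is drawn single on each side of the arrow.

What is new in the product? `C[N:1]1[CH2:3][C@@H:9](C#N)[C@H:8](C)[C@@H:7]1C#N` has a pyrrolidine ring of five atoms, closed by the two new bonds, and it carries no formal charge. N1 now has three single bonds, C3 is a ring methylene, and C7, C8 and C9 are stereocentres, each with one hydrogen and its cyano or methyl group.

Both barriers are electronic energies in the gas phase, counted from the complex of the two partners, on geometries from B3LYP-D3(BJ)/def2-SVP. This step's numbers are for its exo transition state. Counted from the separated molecules this step's barrier at B3LYP/def2-SVP is 5.8 kcal/mol: the two first bind to a complex 1.6 kcal/mol below them, and it is from that complex that the climb to the saddle point starts; so the barriers here count from it. Keep basis-set superposition in mind: with a double-zeta basis, partners that sit close use each other's basis functions, so the complex and the saddle point both come out a few kcal/mol too low relative to the separated molecules.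

This step's barrier is 7.4 kcal/mol at B3LYP/def2-SVP and 5.1 kcal/mol at B3LYP-D3(BJ)/def2-SVP: it moves by -2.3 kcal/mol. Among the 308 steps of its class computed alike the median move is -2.1 kcal/mol; between -3.2 kcal/mol and -1.3 kcal/mol lie eight of ten: this step lies inside that span. What to allow for on a next step of this class computed alike: 1.1 kcal/mol around the barrier at B3LYP/def2-SVP with the class's median added, as in eight of ten or more of these steps. On this step itself 7.4 kcal/mol with the median added gives 5.3 kcal/mol, 0.2 kcal/mol from the 5.1 kcal/mol at B3LYP-D3(BJ)/def2-SVP: within that allowance; with nothing added the two barriers lie 2.3 kcal/mol apart; this step is one of the 308 steps counted.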